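`[H]/N=[CH:5]/[CH:9]=[C:7](/N)O`

C7 carries an amino group and a hydroxy group and is joined by a double bond to C9. C9 bears one hydrogen of its own and links C7 to C5. C5 bears H5 and is joined by a double bond to a nitrogen that has a hydrogen of its own. The reaction as drawn is `[H]/N=[CH:5]/[CH:9]=[C:7](/N)O>>N=[C:5]=[CH:9][CH:7](N)O`. On the right-hand side C7 holds the former H5 beside its amino and hydroxy groups, and C5 has double bonds to both the nitrogen and C9.

What must change? C7-H5 forms and C5-H5 breaks. C9-C5 rises to a double bond and C7-C9 drops to a single bond. The reacting atoms C5, C9, C7 and H5 form a ring of four atoms at the transition state.

What should such a shift cost, judged from the structures alone? The forecaster pictured H5 sitting over C9 in a tight bridge between C5 and C7. It reasoned that such an arrangement would be electronically unfavourable. The forecaster thought that the amino and hydroxy groups would do little to help. It expected H5 to leave an electron-poor imine carbon and arrive at a carbon that it took, probably mistakenly, to be already enriched by those two groups, which enrich C9 rather than C7. The forecaster expected a barrier in the range typical of such hydrogen shifts.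

And where should the top of the climb lie? The forecaster argued that the loss of conjugation and the new cumulated unit at C5 and C9 would leave the product well above the reactant. It concluded that the transition state should therefore resemble the product. The forecaster reasoned that C5-H5 would have to stretch substantially before C7-H5 gained real strength, so that the saddle would lie late. The forecaster reasoned that with only one hydrogen moving and no plausible intermediate the path would run in a single stage.

Now to the path itself. Unless something else is named, an energy here is an electronic energy at B3LYP-D3(BJ)/def2-SVP in the gas phase, and a barrier is counted from the minimum at the reactant end of the path. The bond orders are of Wiberg's kind, in the IAO basis.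

Where on the path does the saddle stand? The transition state comes at 48% of the stretch of the path in which the bonds change. The blind forecast that the transition state would be late does not hold: judged by how far the bond changes have come, the transition state is central.

How high is the saddle? The calculation arrives at a barrier in electronic energy above the minimum at the reactant end of the path at B3LYP-D3(BJ)/def2-SVP in the gas phase that comes to 69.1 kcal/mol. Beside it stands a barrier in electronic energy above the minimum at the reactant end of the path at ωB97M-V/def2-TZVP//B3LYP-D3(BJ)/def2-SVP in the gas phase that comes to 71.6 kcal/mol. On the height of the climb, the blind forecast of 62.0 kcal/mol for the barrier in electronic energy above the minimum at the reactant end of the path at B3LYP-D3(BJ)/def2-SVP in the gas phase was 7.1 kcal/mol too low.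

What is there to see in the molecule in this region of the path? The two bonds to H5 are the ones to look at. 51% into the stretch of the path in which the bonds change, the electronic energy at B3LYP-D3(BJ)/def2-SVP in the gas phase stands at 68.9 kcal/mol above the minimum at the reactant end of the path; C7-H5 is 1.53 Å long (bond order 0.43), C5-H5 is 1.52 Å long (0.38).

Do the two bonds to H5 change together or one after the other? C5-H5 is half changed at 45% of the stretch of the path in which the bonds change, and C7-H5 is half changed at 54% of that stretch. The blind forecast that C5-H5 would change before C7-H5 along the path has the numbers leaning in its favour: they put C5-H5 ahead, though not by enough on every measure for a firm call.

How many stages does the path have? The forecast that the path would run in one stage holds: along the path the bonds change in one stage.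

What remains is the stretch on the product side of the saddle, where the same two bonds are again the ones to watch. 92% into the stretch of the path in which the bonds change, the electronic energy at B3LYP-D3(BJ)/def2-SVP in the gas phase stands at 48.4 kcal/mol above the minimum at the reactant end of the path; C7-H5 is 1.16 Å long (bond order 0.84), C5-H5 is 1.89 Å long (0.05). At 92% of that stretch the path is not yet at its end: the energy there lies 24.8 kcal/mol above the minimum at the product end of the path. The calculation finds a 23.6 kcal/mol reaction energy in electronic energy between the minima at the two ends of the path at B3LYP-D3(BJ)/def2-SVP in the gas phase.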